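`C[Si](C)(C)C[C:1]#[N+:6][CH-:3]/[CH:9]=[CH:7]/C`

The bond to be made is C1-C7, as drawn in `C[Si](C)(C)C[C:1]#[N+:6][CH-:3]/[CH:9]=[CH:7]/C>>C[Si](C)(C)C[C:1]1=[N:6][CH:3]=[CH:9][C@H:7]1C`. No bond has to be broken. As drawn, from left to right, this step is a 1,5-electrocyclisation of a C-vinyl nitrile ylide.

The reactant is an open chain with formal charges: N6 carries the positive charge and C3 the negative one. C1 is joined to N6 by a triple bond and bears a trimethylsilylmethyl group, whose methylene carbon stands between C1 and silicon. C3 carries one hydrogen and is bonded to N6 and C9. C9 and C7 are joined by a double bond, drawn E, each with one hydrogen, and C7 also bears a methyl group. The product is a neutral five-membered ring of four carbons and one nitrogen. The new bond C1-C7 closes that ring. C3-C9 rises to a double bond and C9-C7 drops to a single bond, and C1 now shares a double bond with N6. C7 is now a stereocentre, bearing its hydrogen and methyl group between C1 and C9.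

The geometries come from B3LYP-D3(BJ)/def2-SVP; the barriers, electronic energies in the gas phase, count from the reactant at its lowest located minimum. 12.3 kcal/mol at B3LYP-D3(BJ)/def2-SVP, 11.8 kcal/mol at B3LYP-D3(BJ)/def2-TZVP: this step's barrier moves by -0.5 kcal/mol between the two. The moves of 145 steps computed alike in its class have the median -0.6 kcal/mol; the middle eight tenths reach from -1.0 kcal/mol to -0.4 kcal/mol: this step lies inside that span. With the median of the class added, the barrier at B3LYP-D3(BJ)/def2-SVP met the one at B3LYP-D3(BJ)/def2-TZVP within 0.4 kcal/mol in eight of ten or more of the counted steps; the same sum and allowance serve for a next step computed alike. Left as they are, this step's two barriers are 0.5 kcal/mol apart; once the median is added the distance is 0.1 kcal/mol (the sum: 11.7 kcal/mol): within the allowance. This step belongs to the 145 steps counted.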